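`CO[C:3]1=[CH:8][C@@H:11]2[C:9](=O)[O:6][C@H:5]1[C:2](C)=[C:4]2SC>>CO[c:3]1[cH:8][cH:11][c:4](SC)[c:2](C)[cH:5]1.O=[C:9]=[O:6]`

`CS[C:4]1=[C:2](C)[C@@H:5]2[C:3](C)=[CH:8][C@H:11]1[C:9](=O)[O:6]2>>CS[c:4]1[cH:11][cH:8][c:3](C)[cH:5][c:2]1C.O=[C:9]=[O:6]`

As drawn, from left to right, either reaction is a retro-Diels-Alder loss of carbon dioxide from the bicyclic adduct of a 2-pyrone and an alkyne.

What stays the same in the methoxy member and the methyl member is the core of the molecule and the bonds that go. Each starting molecule is built on a six-membered carbon ring with an ester bridge across it. In both, C11 and C5 are the bridgehead carbons, and the bridge runs from C11 through the carbonyl carbon C9 and the oxygen O6 to C5. The ring has two double bonds as drawn, C8-C3 and C4-C2. C2 carries a methyl group and C4 a methylthio group in both members. Two bonds break, C11-C9 and C5-O6, and no new bond forms between atoms that were apart. The one group that is changed stands on C3: a methoxy group in the methoxy member, a methyl group in the methyl member. C3 is the end of neither breaking bond, but it is bonded directly to C5, so the changed group sits next to a carbon that loses a bond. The products are carbon dioxide, made from C9, O6 and the carbonyl oxygen, and a benzene ring that keeps its three groups.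

Each structure is the one optimised in the gas phase, with the solvent model added by a single-point calculation; a gap is called only where it is larger than 1.0 kcal/mol; the barriers are given in electronic energy, all of them at B3LYP-D3(BJ)/def2-SVP; either member's barrier starts from the reactant at its lowest located minimum.

The methoxy member comes to a barrier of 15.1 kcal/mol in the gas phase, the methyl member to one of 13.9 kcal/mol; between the two lies a gap of 1.2 kcal/mol, the methyl member being the lower.

For the methoxy member the barrier in a conductor-like polarizable continuum model of acetonitrile is 13.8 kcal/mol, for the methyl member it is 13.0 kcal/mol; at 0.8 kcal/mol apart the two are too close to call.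

The methoxy member's barrier moves by -1.3 kcal/mol from the gas phase to the conductor-like model of acetonitrile, the methyl member's by -0.9 kcal/mol; taken as the methyl member's barrier less the methoxy member's, the gap is -1.2 kcal/mol in the gas phase and -0.8 kcal/mol in the conductor-like model of acetonitrile, a move of 0.4 kcal/mol.

For the 329 pairs counted in this class, which 247 reactions make up, a barrier's move has a median size of 1.0 kcal/mol, a gap's move one of 0.4 kcal/mol, and eight of ten gaps move by no more than 0.7 kcal/mol; where the gap is called in the gas phase, in 129 pairs, the order holds in the conductor-like model of acetonitrile in 109, turns in none and is too close to call in 20; this pair is among those counted.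

Turning to a further pair of the class, the gap in the conductor-like model of acetonitrile is usually found within 0.7 kcal/mol of the gap in the gas phase; a barrier by itself moves by 1.0 kcal/mol in the median, at least twice as far as a gap (0.4 kcal/mol); these numbers are on the change of medium alone, not on how true the continuum model is.

This pair's gap moves by 0.4 kcal/mol, within the allowance of 0.7 kcal/mol; the methyl member has the lower barrier in the gas phase; in the conductor-like model of acetonitrile the two are too close to call.

How often such an estimate holds was counted on some computed cases of the class; for further cases it may hold less often.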